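Faced with `[CH2:2]=[CH:5][C@H](c1ccccc1)[C@@]1(O)[C@@H](O)C(=O)C(OC)=CC1=O.c1cc(ccc1[C:1]#[N+:4][O-:3])F>>c1c(F)ccc([C:1]2[CH2:2][C@@H:5]([C@H](c3ccccc3)[C@]3([C@@H](O)C(C(OC)=CC3=O)=O)O)[O:3][N:4]=2)c1`, the forecaster thought that the alkene should behave like a simple olefin with an alkyl substituent. It reasoned that the polar groups near the alkene might lower its orbital energies slightly and would do little to activate it.

The reaction is a cycloaddition of a nitrile oxide to a terminal alkene.

What do the structures show? The substrate carries the alkene, with C5 joined to the carbon that holds the phenyl group and C2 as a methylene end. The fluorophenyl nitrile oxide brings the chain of C1, N4 and O3, with the fluorophenyl ring on C1. In the product C2-C1 and C5-O3 are new bonds, C2-C5 turns into a single bond, and C1-N4 turns from a triple into a double bond.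

How high should the barrier be? The forecaster reasoned that nitrile oxides were high in energy and that a strongly exothermic step should keep the barrier down. It assumed that the hydroxyl groups would hold the dipole oxygen close in the reactants. Part of that hold should be lost at the saddle point. The substitution at C5 should add a little more cost.

How long should the new bonds be at the transition state? The forecaster expected C2-C1 to be the shorter one. It reasoned that C2 was accessible and that C1 carried the larger orbital coefficient. It expected C5-O3 to be the longer one, stretched further by the substitution next to C5.

Now the calculation.

The source of both geometries and energies is a neural network potential named OrbMol v2. The potential imitates ωB97M-V/def2-TZVPD. A small network trained on like steps at the potential's target DFT level corrected both geometries and energies.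

The measure is gas-phase electronic energy, from the complex of the two partners.

The calculation arrives at a barrier that comes to 20.2 kcal/mol. The blind guess of 14.0 kcal/mol for the barrier ended up 6.2 kcal/mol too low. The start is one located arrangement of the partners, in one conformer, which need not be the lowest.

What separates the two sides of the step? The computed figure is a reaction energy of -44.7 kcal/mol from one end of the path to the other.

Does charge move between the partners at the transition state? GFN2-xTB provided both the charges and the Wiberg bond orders. The substrate has given up electron density at the transition state, and the fluorophenyl nitrile oxide has taken up electron density at the transition state.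

What has become of the bonds of the reactants? The saddle point shows C2-C5 with a bond order of 1.67 in the transition structure, C1-N4 with a bond order of 2.06 and N4-O3 with a bond order of 1.35. For the new bonds it shows C2-C1 with a bond order of 0.29 and C5-O3 with a bond order of 0.19.

What remains is the distance across each new bond. The computed saddle point has a C2-C1 length of 2.13 Å. The forecast of 2.25 Å for C2-C1 ended up 0.12 Å too long. The product has C2-C1 measuring 1.51 Å at the end of the path.

The carbon-oxygen bond is the other one to ask about. The product has a C5-O3 separation of 1.45 Å at the product end. The saddle point has a C5-O3 separation of 2.31 Å. The forecast of 2.47 Å for C5-O3 was 0.16 Å too long.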